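`CCCC[CH2:9][N+:2]#[C-:6]`

Look at N2 in `CCCC[CH2:9][N+:2]#[C-:6]`. It carries the formal positive charge, and it has two neighbours: C9, the methylene end of a pentyl chain, and C6, joined to it by a triple bond. C6 is the terminal atom and carries the formal negative charge; no other group sits on it. C9 bears two hydrogens and a further methylene group, and behind that the chain runs on to its methyl end.

Now look at `CCCC[CH2:9][C:6]#[N:2]`. The triple bond between C6 and N2 is there again, the formal charges are gone, and N2 is the terminal atom. C9 now stands on C6. The unbroken carbon chain counts five atoms in the reactant and six in the product. Two bonds change in `CCCC[CH2:9][N+:2]#[C-:6]>>CCCC[CH2:9][C:6]#[N:2]`: C9-C6 forms and C9-N2 breaks. No other bond of the chain appears on either side as changed. As drawn, from left to right, this step is a rearrangement of an isocyanide to a nitrile.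

Several things are open. Does the path pass through any intermediate stage, or does it run straight through? Where does the transition state lie? Do the two bonds change together or one after the other? How high is the barrier, and how do the two ends of the path compare?

The shape of the path comes first. The path runs in one stage.

Following the path takes energies and bond orders. What follows is electronic energy at B3LYP-D3(BJ)/def2-SVP in the gas phase wherever nothing else is named, with each barrier counted from the minimum at the reactant end of the path. In the same way, charges are IAO charges and bond orders are Wiberg bond orders in the IAO basis.

The atom to watch is C9, with one distance to the carbon that receives it and one to the nitrogen that holds it. At 26% of the stretch of the path in which the bonds change the electronic energy at B3LYP-D3(BJ)/def2-SVP in the gas phase is 32.5 kcal/mol above the minimum at the reactant end of the path, with C9-C6 at 2.08 Å (bond order 0.19), C9-N2 at 1.60 Å (0.78).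

From there the eye goes to the top of the path. Where is that top? The transition state comes at 57% of the stretch of the path in which the bonds change, and judged by how far the bond changes have come, the transition state is central.

How high does the top stand? The climb comes out as a barrier of 43.4 kcal/mol in electronic energy above the minimum at the reactant end of the path at B3LYP-D3(BJ)/def2-SVP in the gas phase. Beside it stands a barrier of 37.9 kcal/mol in electronic energy above the minimum at the reactant end of the path at ωB97M-V/def2-TZVP//B3LYP-D3(BJ)/def2-SVP in the gas phase.

Do the two bonds change together or one after the other? For the forming bond, C9-C6 is half changed at 58% of the stretch of the path in which the bonds change. For the breaking bond, C9-N2 is half changed at 51% of that stretch.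

Beyond the top, the same two distances at C9 are the ones to read again, along with the energy that goes with them. At 98% of the stretch of the path in which the bonds change the electronic energy at B3LYP-D3(BJ)/def2-SVP in the gas phase is 18.4 kcal/mol above the minimum at the reactant end of the path, with C9-C6 at 1.54 Å (bond order 0.97), C9-N2 at 2.25 Å (0.06). The point at 98% of that stretch is not the path's end: its energy stands 38.4 kcal/mol above the minimum at the product end of the path. The calculation gives a reaction energy of -20.0 kcal/mol in electronic energy between the minima at the two ends of the path at B3LYP-D3(BJ)/def2-SVP in the gas phase.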